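The bonds at stake in `C[c:1]1[n:7][n:5][n:3](-c2cccc(-c3ccc(F)cc3)c2)[n:6]1>>C[C:1]#[N+:6][N-:3]c1cccc(-c2ccc(F)cc2)c1.[N:7]#[N:5]` are C1-N7 and N3-N5, and both of them break. The step drawn here, read from left to right, is a loss of dinitrogen from a 2,5-disubstituted tetrazole to a nitrile imine.

One molecule goes in and two come out. The starting molecule, `C[c:1]1[n:7][n:5][n:3](-c2cccc(-c3ccc(F)cc3)c2)[n:6]1`, is a tetrazole, a five-membered ring of one carbon and four nitrogens. Walking round the ring from the carbon, C1 is bonded to N7, N7 to N5, N5 to N3, N3 to N6, and N6 back to C1. The pair N5 and N7 stands between N3 on one side and C1 on the other. Cutting C1-N7 and N3-N5 takes that pair out of the ring as a unit. The pair leaves as dinitrogen, `[N:7]#[N:5]`, and N5-N7 is drawn there as a triple bond. The atoms left over, C1, N6 and N3, make an open chain of three, and that chain is the core of the nitrile imine `C[C:1]#[N+:6][N-:3]c1cccc(-c2ccc(F)cc2)c1`. In this product C1-N6 is drawn as a triple bond, N6 bears the formal plus charge and N3 bears the formal minus charge.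

Now the groups on these atoms. C1 carries a methyl group, on the left and on the right of the equation alike. N3 carries an aryl group, also on both sides. That group is a phenyl ring joined to N3 through one ring carbon. The two positions ortho to N3 hold hydrogens as drawn. One meta position holds a second phenyl ring, and that second ring has a fluorine para to the bond that links the two rings. N5, N6 and N7 carry no substituent at all. The groups on the atoms that change are therefore the methyl group at C1 and the aryl group at N3. The fluorine and the second phenyl ring stand on none of these atoms; they lie out on the aryl group, and the step as drawn leaves both untouched.

At B3LYP-D3(BJ)/def2-SVP in the gas phase: electronic energies, counted from the minimum at the reactant end of the path; a bond's progress is the share made of its change in Wiberg bond order between the path's two ends. 39.1 kcal/mol up to the saddle point, +18.4 kcal/mol from end to end of the path. At the saddle point C1-N7 measures 1.78 Å (bond order 0.53) and N3-N5 measures 2.19 Å (bond order 0.31). At the saddle point the two breaking bonds have come 68% of their way on the mean; its class, 74 steps computed alike, has a median of 68%, with eight of ten from 67% to 71%: this step lies at that median. Up to a reaction energy of +20.4 kcal/mol, their median, these steps make up the less uphill half, with saddle points at a median of 68%; the other half at 69%: within a point of each other: in this class the two halves do not part; this step is of the less uphill half. Three classes, computed alike and ordered by their median reaction energies, each with that median and, behind it, the median of how far the bonds have come at its saddle points: an allylboration of an aldehyde, 67 steps: -36.4 kcal/mol, 38%; a 1,3-dipolar cycloaddition of a diazo compound to an alkene, 657 steps: -23.3 kcal/mol, 34%; this step's class, 74 steps: +20.4 kcal/mol, 68%. Eight of ten or more of the steps of this step's class keep within 3 points of its median; allow for as much on a next step of the class. At the more reliable ωB97M-V/def2-TZVP the median reaction energy for the 1,3-dipolar cycloaddition of a diazo compound to an alkene would be about -31 kcal/mol in place of -23.3 kcal/mol.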